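`FC(F)(F)[C:7]1=[C:3](C(F)(F)F)[C@@H:1]2O[C@H:2]1[CH:5]=[CH:4]2>>FC(F)(F)[C:7]#[C:3]C(F)(F)F.o1[cH:1][cH:4][cH:5][cH:2]1`

`FC(F)(F)[C:7]1=[C:3](C(F)(F)F)[C@:1]2(c3ccccc3Cl)O[C@H:2]1[CH:5]=[CH:4]2>>FC(F)(F)[C:7]#[C:3]C(F)(F)F.Clc1ccccc1-[c:1]1o[cH:2][cH:5][cH:4]1`

The two reactions shown share their class: either one, taken from left to right as drawn, is a retro-Diels-Alder loss of an alkyne from a 7-oxanorbornadiene to a furan.

Single change between the two: C1 carries a hydrogen in the hydrogen member and a 2-chlorophenyl group in the 2-chlorophenyl member.

Left-hand side of each: one bicyclic molecule. C1 and C2 are the bridgeheads, and one oxygen atom bridges them. C3 and C7 are joined by a double bond, with a trifluoromethyl group on each; C4 and C5 are joined by another double bond. C1 is bonded to C3 and C4, and C2 to C7 and C5.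

Right-hand side of each: two separate molecules. One is the alkyne made of C3 and C7, each with its trifluoromethyl group. The other is a furan ring made of the oxygen, C1, C4, C5 and C2.

Bond changes, the same in both members: C1-C3 and C2-C7 break. C1-C4 and C2-C5 are double bonds on the right-hand side, C7-C3 is a triple bond there, and C4-C5 drops to a single bond.

Where the changed group sits: on the left-hand side it is directly on C1, an atom whose bonds change, and C3 and C4 are its neighbours through C1. On the right-hand side it is on C1 of the furan, the ring carbon bonded to the oxygen and C4. The chlorine is further off, on the phenyl carbon next to the one bonded to C1. The alkyne is the same molecule in both members and holds no part of the group.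

For both members the reaction energy is taken between the separate, relaxed molecules of the two sides, right-hand side less left-hand side; structures are not part of the comparison: reactants and products are the gas-phase ones in both media; lower means more negative or less positive, and a lower member is named only where the two differ by more than 1.0 kcal/mol; the reaction energies compared are electronic ones, from the single level B3LYP-D3(BJ)/def2-SVP.

In the gas phase, 23.4 kcal/mol is computed as the reaction energy of the hydrogen member, 20.4 kcal/mol as that of the 2-chlorophenyl member: a difference of 3.0 kcal/mol, and the 2-chlorophenyl member lies lower.

The reaction energies in a conductor-like polarizable continuum model of acetonitrile are 24.7 kcal/mol (the hydrogen member) and 21.1 kcal/mol (the 2-chlorophenyl member): a difference of 3.6 kcal/mol, and the 2-chlorophenyl member lies lower.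

The difference, the 2-chlorophenyl member's reaction energy less the hydrogen member's, is itself a reaction energy: that of a formal exchange, the 2-chlorophenyl member's reaction run forwards and the hydrogen member's run backwards.

The hydrogen member's reaction energy shifts by +1.3 kcal/mol between the gas phase and the conductor-like model of acetonitrile; the 2-chlorophenyl member's shifts by +0.7 kcal/mol; the difference was -3.0 kcal/mol and becomes -3.6 kcal/mol: a change of 0.6 kcal/mol.

The count for this class covers 202 pairs built from 157 reactions: a reaction energy shifts by 1.0 kcal/mol in the median, a difference by 0.4 kcal/mol (sizes only); eight in ten differences change by 0.8 kcal/mol at most; a lower member is named in the gas phase in 108 pairs; in the conductor-like model of acetonitrile that member stays lower in 99, gives way in none, and the call is too close in 9; this pair is part of that count.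

If a further pair from the class is to be judged, carry the difference in the gas phase over unchanged; eight times out of ten the difference in the conductor-like model of acetonitrile lies within 0.8 kcal/mol of that; the lower member stays the lower in 99 of 108 pairs that can be ranked; one reaction energy alone shifts by 1.0 kcal/mol in the median, at least double the 0.4 kcal/mol of a difference; what is measured is the change of medium, not the error of the continuum model.

Carried over unchanged, this pair's difference would be off by 0.6 kcal/mol, within the 0.8 kcal/mol allowed; and the 2-chlorophenyl member keeps the lower reaction energy from the gas phase to the conductor-like model of acetonitrile.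

How often such an estimate holds was counted on some computed cases of the class; for further cases it may hold less often.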